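`c1cc([C@H:6]2[CH:2]=[CH:8][CH2:7][N:5]=[N:4]2)co1`

Groups first, straight from the drawing: C6 carries one hydrogen and a furan ring, joined through the furan's beta carbon, while C7 next to N5 is a plain methylene with two hydrogens: `c1cc([C@H:6]2[CH:2]=[CH:8][CH2:7][N:5]=[N:4]2)co1>>c1cc(/[CH:6]=[CH:2]/[CH:8]=[CH2:7])co1.[N:4]#[N:5]`. The step drawn here, read from left to right, is a retro-Diels-Alder loss of dinitrogen from a 3,6-dihydropyridazine to a diene.

Going round the reactant, `[CH:8]1=[CH:2][C@H:6](c2ccoc2)[N:4]=[N:5][CH2:7]1`, the six-membered ring runs C6, C2, C8, C7, N5, N4 and back to C6. One carbon-carbon double bond sits between C2 and C8, each of which has a single hydrogen and no substituent. The nitrogen-nitrogen double bond sits between N4 and N5, and neither nitrogen bears anything beyond its two ring bonds. So the two nitrogens are flanked by C6 and C7, the ring's two saturated carbons. C6 is the one stereocentre, with its configuration drawn; C7 has none. The furan ring hangs off C6 as a spectator in the drawing: none of its bonds is among those that change.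

Now the changes. Two bonds break, C6-N4 and C7-N5, and that opens the ring at both of its carbon-nitrogen single bonds. No bond forms between atoms that were apart. C6-C2 rises to a double bond, C8-C7 rises to a double bond, C2-C8 drops to a single bond, and N5-N4 rises to a triple bond. What is new on the carbon side is an open chain with two conjugated double bonds. C6 now bears its hydrogen, the furan ring and C2, with the furan ring and C8 drawn trans across that new double bond, and C7 ends the chain as a methylene. The stereocentre at C6 is gone. N4 and N5 leave as free dinitrogen, bonded to nothing else.

Electronic energies in the gas phase, barriers from the reactant at its lowest located minimum; both levels on geometries from B3LYP-D3(BJ)/def2-SVP. Between M06-2X/def2-TZVP and ωB97M-V/def2-TZVP this step's barrier moves by +1.1 kcal/mol: from 8.2 kcal/mol to 9.3 kcal/mol. That move has a median of +1.1 kcal/mol in its class (326 steps computed alike) and runs from +0.9 kcal/mol to +1.5 kcal/mol in eight of ten: this step lies inside that span. Add the class's median to a barrier at M06-2X/def2-TZVP: in eight of ten or more of these steps the sum lay within 0.4 kcal/mol of the barrier at ωB97M-V/def2-TZVP; on a next step of the class allow for as much. For this step too the sum came within the allowance: 9.3 kcal/mol, 0.0 kcal/mol from its barrier at ωB97M-V/def2-TZVP.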